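Look at the groups on the reacting atoms in this drawing: `C/[N:8]=[N+:2](\C)[N-:9]C(=O)C(F)(F)F.COC(=O)O[CH:5]=[CH2:1]>>COC(=O)O[C@H:5]1[N:8](C)[N:2](C)[N:9](C(=O)C(F)(F)F)[CH2:1]1`. On the left, N8 carries a methyl group, N2 carries a methyl group, and N9 carries a trifluoroacetyl group through its carbonyl carbon. On the right, C5 carries one hydrogen and the oxygen of a methyl carbonate group, and C1 is a plain methylene end. As drawn, from left to right, this step is a 1,3-dipolar cycloaddition of an azimine to an alkene.

What are these two molecules? The left-hand one is an open chain of three nitrogens, N8, N2 and N9. You see a double bond between N8 and N2, a positive formal charge on N2, and a negative formal charge on N9. The right-hand one is a methyl carbonate whose second oxygen stands on a vinyl group, and C5 and C1 are the two carbons of its double bond.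

Which atoms meet? Follow the labels: the two ends of the nitrogen chain reach the two ends of the alkene. N8 meets C5, the carbon that carries the oxygen, and N9 meets C1, the methylene end. So N8-C5 forms and N9-C1 forms, and these are the two new bonds of the step. What becomes of the double bonds? N8-N2 drops to a single bond, and C5-C1 drops to a single bond.

What do you have on the right of the arrow? A new ring of five atoms, with three nitrogens in a row and two carbons, and no formal charge on any atom. C5 is now a stereocentre.

Electronic energies in the gas phase, barriers from the complex of the two partners; both levels on geometries from B3LYP-D3(BJ)/def2-SVP. The two molecules first bind to a complex that lies 11.5 kcal/mol below them at B3LYP-D3(BJ)/def2-SVP; from the separated molecules the saddle point stands at 1.8 kcal/mol: the barriers here count from the complex, where the climb starts. One caution: in a basis of this size each partner borrows the other's basis functions once the two are close, which lowers the complex and the transition state by a few kcal/mol against the separated molecules (basis-set superposition). The barrier of this step: 13.3 kcal/mol at B3LYP-D3(BJ)/def2-SVP; 16.0 kcal/mol at B3LYP-D3(BJ)/def2-TZVP; the move, +2.7 kcal/mol. Of its class 186 steps are computed alike: for them that move has a median of +2.9 kcal/mol, and eight of ten lie between +2.0 kcal/mol and +3.9 kcal/mol: this step lies inside that span. In eight of ten or more of these steps the class's median, added to the barrier at B3LYP-D3(BJ)/def2-SVP, gave the barrier at B3LYP-D3(BJ)/def2-TZVP to within 1.0 kcal/mol: on a next step of the class computed alike allow for that much. For this step the sum is 16.2 kcal/mol and the barrier at B3LYP-D3(BJ)/def2-TZVP 16.0 kcal/mol: 0.2 kcal/mol apart, within the allowance; with nothing added the two barriers lie 2.7 kcal/mol apart; this step is one of the 186 steps counted.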